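The bonds to be made in `Brc1ccc([C:4]#[N+:5][CH2-:9])cc1.COC(=O)[C:1]#[N:3]>>COC(=O)[C:1]1=[N:3][CH2:9][N:5]=[C:4]1c1ccc(Br)cc1` are C4-C1 and C9-N3, and no bond is drawn as breaking outright. C1-N3 and C4-N5 are each drawn triple on the left and double on the right.

As drawn, from left to right, this step is a 1,3-dipolar cycloaddition of a nitrile ylide to a cyano group.

Partner A is `[CH2-:9][N+:5]#[C:4]c1ccc(Br)cc1`, which bears C4, N5 and C9, and partner B is `COC(=O)[C:1]#[N:3]`, which bears C1 and N3. C4 carries the bromophenyl ring, C1 carries the ester group, and C9 is a methylene end joined to N5. The new ring in the product has five members.

Several things stay open from the drawing. In how many stages do the bonds change along the path? How far has each new bond come at the transition state, and is one further on than the other? Which partner supplies electrons, what does each pay to reach its transition-state shape, how high is the barrier, and where does the step end?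

Along the path the bonds change in one stage. At the saddle point, the optimised structure has 2.26 Å for C4-C1 and 2.36 Å for C9-N3 at the transition state. The same two bonds end up as C4-C1 at 1.50 Å at the product end of the path and C9-N3 at 1.45 Å.

How far do those distances go in terms of bonding? Bond orders are Wiberg bond orders in the IAO basis and charges are IAO charges, at B3LYP-D3(BJ)/def2-SVP. The calculation finds a bond order of 0.25 for C4-C1 at the transition state and a bond order of 0.23 for C9-N3. The two forming bonds have made 22% of their change in bond order on average, and at the transition state, C4-C1 and C9-N3 are about equally far along. The bonds inside the partners stand at a bond order of 2.59 for C1-N3 at the transition state and a bond order of 1.52 for C9-N5. This is an early transition state.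

Now the direction of electron flow. Partner A has given up 0.22 e of charge at the transition state, and partner B has taken up 0.22 e of charge at the transition state. Among the frontier orbitals, the gap from the HOMO of partner A to the LUMO of partner B at B3LYP-D3(BJ)/def2-SVP, 3.5 eV, is smaller than the gap from the HOMO of partner B to the LUMO of partner A at B3LYP-D3(BJ)/def2-SVP, 7.1 eV.

The remaining questions concern energies. Unless something else is named, barriers are counted from the complex of the two partners and given in electronic energy, in the gas phase, at ωB97M-V/def2-TZVP//B3LYP-D3(BJ)/def2-SVP. For the cost of bending the partners, the electronic distortion energy of partner A at B3LYP-D3(BJ)/def2-SVP in the gas phase, 12.2 kcal/mol, is larger than that of partner B, 5.2 kcal/mol. Against that cost stands an electronic interaction energy of -20.3 kcal/mol between the two distorted partners at the transition state at B3LYP-D3(BJ)/def2-SVP in the gas phase. The calculation gives a 7.0 kcal/mol barrier above the complex of the two partners, in electronic energy at ωB97M-V/def2-TZVP//B3LYP-D3(BJ)/def2-SVP in the gas phase. The computed path ends with a -62.6 kcal/mol reaction energy between the minima at the two ends of the path, in electronic energy at ωB97M-V/def2-TZVP//B3LYP-D3(BJ)/def2-SVP in the gas phase.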